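The 4-methoxyphenyl member: `COc1cc[c:5](-[c:2]2[n:7][o:1][c:3](=O)[o:9]2)cc1>>COc1cc[c:5]([N:7]=[C:2]=[O:9])cc1.O=[C:3]=[O:1]`

The 4-(methoxycarbonyl)phenyl member: `COC(=O)c1cc[c:5](-[c:2]2[n:7][o:1][c:3](=O)[o:9]2)cc1>>COC(=O)c1cc[c:5]([N:7]=[C:2]=[O:9])cc1.O=[C:3]=[O:1]`

Taken from left to right as drawn, each of the two reactions is a loss of carbon dioxide from a dioxazolone to an isocyanate (the Lossen type).

Same in both reactions: the left-hand side is a single molecule, a five-membered ring of C2, N7, O1, C3 and O9, with a carbonyl oxygen outside the ring on C3 and a para-substituted phenyl ring joined through C5 to C2. The right-hand side is two molecules: the aryl isocyanate, with the chain C5, N7, C2, O9, and carbon dioxide, made up of C3, O1 and that carbonyl oxygen. Bond changes, once for both members: C5-N7 forms, the one new bond between atoms unbonded on the left. Three bonds break: C5-C2, N7-O1 and C3-O9. C2-O9 rises to a double bond, and O1-C3 rises to a double bond.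

One group is changed. The 4-methoxyphenyl member has a methoxy group on the phenyl ring; the 4-(methoxycarbonyl)phenyl member has a methoxycarbonyl group, an ester group, in that place. On the left-hand side the group stands para to C5, three ring bonds from it, with C5 bearing C2. On the right-hand side it stands para to C5 again, with C5 bearing N7. On each side the group stands further off from the atoms whose bonds change.

The four reaction energies are computed at B3LYP-D3(BJ)/def2-SVP for the gas phase; reaction energies are ranked with their signs, the more negative being the lower, and not ranked at 1.0 kcal/mol or less apart; structures are not part of the comparison: reactants and products are those of B3LYP-D3(BJ)/def2-SVP, and so are the harmonic frequencies; a reaction energy is, for both members, the difference between the separate, relaxed molecules of the two sides, left-hand side subtracted from right-hand side; free energy is meant at 298.15 K, with each molecule as an ideal gas at 1 atm; one molecule ends as two in both reactions: translation and rotation are gained at the cost of vibration, a gain of entropy that the free energy counts and the electronic energy does not.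

In electronic energy the 4-methoxyphenyl member shows a reaction energy of -38.9 kcal/mol, the 4-(methoxycarbonyl)phenyl member one of -42.1 kcal/mol; the two differ by 3.2 kcal/mol, with the 4-(methoxycarbonyl)phenyl member the lower.

In free energy the reaction energy of the 4-methoxyphenyl member is -53.2 kcal/mol and that of the 4-(methoxycarbonyl)phenyl member -56.1 kcal/mol; the two differ by 2.9 kcal/mol, with the 4-(methoxycarbonyl)phenyl member the lower.

Run the 4-(methoxycarbonyl)phenyl member's reaction forwards and the 4-methoxyphenyl member's backwards, on paper: the energy of that exchange is the 4-(methoxycarbonyl)phenyl member's reaction energy less the 4-methoxyphenyl member's.

The step from electronic energy to free energy changes the reaction energy of the 4-methoxyphenyl member by -14.3 kcal/mol and that of the 4-(methoxycarbonyl)phenyl member by -14.0 kcal/mol; that takes the difference from -3.2 kcal/mol to -2.9 kcal/mol: a change of 0.3 kcal/mol.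

For this class the count runs over 269 pairs, which draw on 190 reactions: a pair's difference changes by a median of 0.3 kcal/mol, against 14.1 kcal/mol for a reaction energy alone, both as sizes; in eight pairs out of ten the change is 0.6 kcal/mol or less; for the 104 pairs that can be ranked in electronic energy, the ranking in free energy is the same in 93, reversed in none and too close to call in 11; the pairs counted for the class include this pair.

If a further pair from the class is to be judged, take the difference in free energy to be its value in electronic energy: within 0.6 kcal/mol of that value eight times out of ten; the ranking is kept in 93 of 104 ranked pairs; single reaction energies are shifted at least twice as much, 14.1 kcal/mol against 0.3 kcal/mol in the median; what is measured is the change of the kind of energy, not the error of the harmonic treatment.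

For this pair the rule is off by 0.3 kcal/mol, a miss within the 0.6 kcal/mol that covers eight pairs in ten; the 4-(methoxycarbonyl)phenyl member stays the lower member, in electronic energy and in free energy.

How often such an estimate holds was counted on some computed cases of the class; for further cases it may hold less often.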